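The forecaster thought of the ring first on seeing this reaction: `C/[CH:8]=[CH:4]/[CH2:6][O:11][c:7]1cc[c:1](-c2ncco2)[cH:5][cH:2]1>>C[C@H:8]([CH:4]=[CH2:6])[C@@H:2]1[C:7](=[O:11])C=C[C:1](c2ncco2)=[CH:5]1`. Reading the drawing, O11 ties the ring carbon C7 to the chain carbon C6, and the chain runs on through C4 to C8, which carries a methyl group. C2 is a ring carbon next to C7. C1 stands opposite C7 in the six-membered ring and carries the oxazole ring. C2-C8 forms and O11-C6 breaks. C7-O11 rises to a double bond, C6-C4 rises to a double bond and C4-C8 drops to a single bond, so the product has a ring ketone at C7 and a hydrogen still on C2.

As drawn, from left to right, this step is a Claisen-type [3,3]-sigmatropic rearrangement of an allyl vinyl or allyl aryl ether, sulfide or amine.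

At the saddle point of this path, the six atoms of the ring in which the bonds form and break lie roughly as in the boat form of cyclohexane.

The ring would have to give up its benzene character on the way to the ketone. The forecaster expected that loss to make the step costly and to push the transition state toward advanced bond reorganisation. Both partial bonds should still be long and only partly made at the transition state, so the forecaster judged that it would be central. The methyl group on C8 should add a little cost, since the new bond would form at a secondary carbon. The oxazole ring on C1 was thought to neither help nor hinder much. The forecaster argued that the boat would cost more than a chair and would stretch both partial bonds a little. The forecaster reasoned its way from these costs to one figure for the barrier and one length for each partial bond.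

Now for the height of the climb. Energies are given in free energy (low modes after Grimme, 1 atm) at ωB97M-V/def2-TZVP//B3LYP-D3(BJ)/def2-SVP in the gas phase and a barrier is counted from the minimum at the reactant end of the path, unless something else is named. In the calculation, one set of structures, the saddle point and the minima on both sides as optimised at B3LYP-D3(BJ)/def2-SVP, gives a barrier in free energy (low modes after Grimme, 1 atm) above the minimum at the reactant end of the path in the gas phase of 34.2 kcal/mol at B3LYP-D3(BJ)/def2-SVP, 39.1 kcal/mol at B3LYP/6-31G(d), 43.8 kcal/mol at M06-2X/6-31G(d), 42.7 kcal/mol at ωB97X-D/def2-SVP and 41.4 kcal/mol at ωB97M-V/def2-TZVP. For the last of these, the blind forecast of 39.0 kcal/mol for the barrier in free energy (low modes after Grimme, 1 atm) above the minimum at the reactant end of the path at ωB97M-V/def2-TZVP//B3LYP-D3(BJ)/def2-SVP in the gas phase came out 2.4 kcal/mol too low. The same step carries a reaction energy of 12.5 kcal/mol at ωB97M-V/def2-TZVP//B3LYP-D3(BJ)/def2-SVP in the gas phase, in free energy (low modes after Grimme, 1 atm), between the minima at the two ends of the path.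

The saddle point itself is a true one, with a single imaginary frequency of 257i cm-1, and the path runs in one stage. The motion across it is shared out between the two bonds: C2-C8 makes up 65% of the stretching of the two forming and breaking bonds in the imaginary mode, and O11-C6 makes up 35% of the stretching of the two forming and breaking bonds in the imaginary mode.

Next come the distances, starting with the new bond. The finished bond shows C2-C8 at 1.57 Å at the product end of the path. The saddle point has C2-C8 at 2.30 Å at the transition state; the forecast of 2.30 Å for C2-C8 came out exactly right, which counts as a hit.

The oxygen end of the chain shows O11-C6 at 1.42 Å at the reactant end of the path. The saddle point then has O11-C6 at 2.39 Å at the transition state. The forecast of 2.20 Å for O11-C6 came out 0.19 Å too short.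

Distances alone leave the rest of the molecule out of view, so bond orders are the next thing to read. The charges are IAO charges and the bond orders are of Wiberg's kind, in the IAO basis, at B3LYP-D3(BJ)/def2-SVP. The two bonds that form and break stand at a C2-C8 bond order of 0.33 at the transition state and an O11-C6 bond order of 0.15. The two links that end up double carry a C7-O11 bond order of 1.55 and a C6-C4 bond order of 1.64. The old alkene link of the chain shows a C4-C8 bond order of 1.33. Inside the ring there are a C2-C7 bond order of 1.13, a C2-C5 bond order of 1.32 and a C5-C1 bond order of 1.46.

Charge moves on the way as well. O11 carries a charge of -0.33 e on O11 at the reactant end of the path and then a charge of -0.46 e on O11 at the transition state. C6, its old partner, carries a charge of -0.04 e on C6 at the reactant end of the path and then a charge of -0.18 e on C6 at the transition state. At one end of the new bond, C2 has a charge of -0.20 e on C2 at the reactant end of the path and then a charge of -0.17 e on C2 at the transition state. At the other end, C8 has a charge of -0.11 e on C8 at the reactant end of the path and then a charge of -0.03 e on C8 at the transition state.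

That leaves the question of how far each bond has come. C2-C8 has made 35% of its change in bond order, and O11-C6 has made 84% of its change in bond order. At the transition state, O11-C6 is further along than C2-C8. On average the two forming and breaking bonds stand at 60% of their change in bond order at the transition state. On the position of the saddle point along the path, the blind forecast that the transition state would be central holds: the transition state is central.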